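`O=[C:6]=[CH:2]Cl.CC[C:5](C)=[C:8]=O`

The work of this step lies in four carbon-carbon bonds, C2-C8, C6-C5, C2-C6 and C5-C8, and all four can be traced in `O=[C:6]=[CH:2]Cl.CC[C:5](C)=[C:8]=O>>CC[C@:5]1(C)[C:6](=O)[C@H:2](Cl)[C:8]1=O`. As drawn, from left to right, this step is a [2+2] cycloaddition of two ketenes to a cyclobutane-1,3-dione.

On the left stand two separate molecules. In one ketene, C2 carries one hydrogen and one chlorine and is double-bonded to C6, and C6 is double-bonded to its oxygen. In the other ketene, C5 carries an ethyl group and a methyl group and is double-bonded to C8, and C8 is double-bonded to its oxygen. On the right stands one molecule that holds all the atoms of both. C2-C8 forms, joining the chlorine-bearing carbon of one ketene to the carbonyl carbon of the other. C6-C5 is a new bond too, joining the carbonyl carbon of the chlorine-bearing ketene to the carbon with the ethyl and methyl groups. C2-C6 drops to a single bond. C5-C8 drops to a single bond. No pair of atoms comes apart. In the product, C6 and C8 are ketone carbons, each bonded to both C2 and C5. The drawing of the product fixes the configuration at C5 and at C2.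

The comparison is of electronic energies in the gas phase; each reaction energy is taken between the separate, relaxed molecules of the two sides; both levels are run on one set of geometries, from B3LYP-D3(BJ)/def2-SVP. From B3LYP/def2-SVP to B3LYP-D3(BJ)/def2-SVP this step's reaction energy goes from -27.5 kcal/mol to -35.0 kcal/mol; the shift is -7.5 kcal/mol. In this class, with 52 steps counted, the shift has its median at -7.3 kcal/mol; -7.9 kcal/mol to -5.2 kcal/mol holds eight of ten; among those counted, this step lies inside that span. As to a further step of the class, its reaction energy at B3LYP/def2-SVP less 7.3 kcal/mol stands for the one at B3LYP-D3(BJ)/def2-SVP, allowing 2.1 kcal/mol, as far as that span reaches from the median; that margin is on the change of level alone. For this step the rule yields -27.5 kcal/mol less 7.3 kcal/mol, that is -34.8 kcal/mol, where B3LYP-D3(BJ)/def2-SVP gives -35.0 kcal/mol; the two values lie 0.2 kcal/mol apart, inside the margin.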